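`CCC(CC)[S@@H+:8][SiH2-:7]>>CCC(CC)[S:8][SiH3:7]`

`Fc1ccc(C(c2ccc(F)cc2)[S@H+:8][SiH2-:7])cc1>>Fc1ccc(C(c2ccc(F)cc2)[S:8][SiH3:7])cc1`

Each of the two reactions drawn here, read from left to right, is a shift of a hydrogen from sulfur to silicon in the Lewis adduct of a silylene with a single thiol molecule, the second half of the insertion into the S-H bond, computed in the gas phase.

The single change between the two drawings: the ethyl member has two ethyl groups where the 4-fluorophenyl member has two 4-fluorophenyl groups. Each of those pairs hangs on one unlabelled carbon, which also bears a hydrogen and is bonded directly to S8. Each 4-fluorophenyl group is a six-membered ring with its fluorine para to the point of attachment.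

Now the position of the change. S8 is a reacting atom, the unlabelled carbon is next to it, and the varied groups start one atom further out, two bonds from S8. None of them sits on an atom whose bonds change in the drawing.

Each reactant carries a formal plus charge on S8, which has three bonds: to the unlabelled carbon, to Si7 and to H8. Si7 carries a formal minus charge and also has three bonds: to S8 and to two hydrogens. In both members one bond forms, Si7-H8, and one breaks, S8-H8. The Si7-S8 bond is drawn single on both sides.

Each product has no formal charges. S8 has two bonds, to the unlabelled carbon and to Si7. Si7 has four, to S8 and to three hydrogens, the former H8 among them.

All barriers here come from one level, B3LYP-D3(BJ)/def2-SVP, in the gas phase; both kinds of energy rest on the geometries computed at B3LYP-D3(BJ)/def2-SVP, and the harmonic frequencies are computed there too; two barriers that lie 1.0 kcal/mol or less apart count as too close to call; the two barriers have the same kind of zero: the reactant at its lowest located minimum; a free energy here means 298.15 K and an ideal gas at 1 atm for every molecule.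

In electronic energy one finds a barrier of 16.3 kcal/mol for the ethyl member and of 14.6 kcal/mol for the 4-fluorophenyl member: the 4-fluorophenyl member has the lower barrier, by 1.7 kcal/mol.

In free energy the calculation gives 14.3 kcal/mol for the ethyl member and 11.8 kcal/mol for the 4-fluorophenyl member; the gap is 2.5 kcal/mol, and the lower barrier is the 4-fluorophenyl member's.

With the change of the kind of energy the ethyl member's barrier moves by -2.0 kcal/mol and the 4-fluorophenyl member's by -2.8 kcal/mol; the 4-fluorophenyl member's barrier less the ethyl member's makes a gap of -1.7 kcal/mol before the change and of -2.5 kcal/mol after, a move of 0.8 kcal/mol.

Across 123 counted pairs of 117 reactions in this class, the same change of the kind of energy moves a barrier by 2.3 kcal/mol in the median and a pair's gap by 0.4 kcal/mol, sizes without sign; eight of ten gaps move by 0.9 kcal/mol or less; taken over the 50 pairs whose gap is called in electronic energy: the same order in free energy in 41, the other order in none, too close to call in 9; this pair is among those counted.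

If a further pair of this class is in question, the estimate of the gap in free energy is the gap in electronic energy, to within 0.9 kcal/mol in eight cases of ten; against a gap's 0.4 kcal/mol, a barrier's own median move is 2.3 kcal/mol: twice as much or more; these numbers are on the change of the kind of energy alone, not on how true the harmonic treatment is.

This pair's gap moves by 0.8 kcal/mol, within the allowance of 0.9 kcal/mol; the pair's order holds: the 4-fluorophenyl member has the lower barrier in electronic energy and in free energy.

How often such an estimate holds was counted on some computed cases of the class; for further cases it may hold less often.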